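`CCc1nc(NC(=O)N2CCN([C:6](=O)[C@@H:3]3[NH:4][CH2:2][CH2:7][N:5]([CH:1](C)C)[CH2:9]3)CC2)sc1Cl`

Start with the rings. A thiazole, carrying an ethyl group and a chlorine atom, is joined through a urea to a piperazine, and that piperazine is joined through the amide carbonyl carbon C6 to C3 of a further piperazine. Here is the whole molecule: `CCc1nc(NC(=O)N2CCN([C:6](=O)[C@@H:3]3[NH:4][CH2:2][CH2:7][N:5]([CH:1](C)C)[CH2:9]3)CC2)sc1Cl`. Which ring moves? The motion is a piperazine ring leaving its chair. It is the ring C3-C9-N5-C7-C2-N4, with the isopropyl group, C1, on N5 and the hydrogen H4 on N4. In the chair, C6 on C3 is axial, C1 on N5 is equatorial and H4 on N4 is axial. Whether this chair is the lower of the two was not computed. Where do the figures come from? OrbMol v2, a neural network potential, gave the geometries and energies.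

The forecaster began with the frame: the ring held a pair of amine nitrogens that invert cheaply, and its short carbon–nitrogen bonds made a slightly puckered frame much like cyclohexane. Leaving the chair meant eclipsing around several ring bonds at a half-chair-like crest, and the forecaster weighed fewer hydrogen–hydrogen eclipsing contacts against the shorter bonds, which left the barrier near the usual cyclohexane figure or a little under it. The start also looked imperfect to the forecaster, for the amide carbon C6 pressed across the ring towards the axial hydrogen on C2 and the axial lone pair on N5, while H4 added little. Twisting was thought to release part of that pressure as C6 moved outward, taking a little off both the crest and the end point. The isopropyl group C1 was expected to stay roughly pseudo-equatorial at small cost, a supposed weak contact between N4-H4 and the carbonyl oxygen might survive or even improve (a mistaken premise: this chair has no such contact, as axial H4 and axial C6 lie on opposite faces of the ring), and the distant urea and thiazole were spectators. The forecaster therefore settled on a twist-boat well above the start but well under the crest.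

Now set the forecast aside and follow the path itself. What did the calculation find? The two minima are a chair and a boat-like form. Read electronic energy, gas phase, counted from the starting minimum. The way out of the chair passes over a saddle point 10.0 kcal/mol above the start. Only one starting conformer was followed. The guess for the barrier, 9.5 kcal/mol, lay 0.5 kcal/mol too low. The second minimum sits 5.8 kcal/mol above the first. The boat-like form sits behind a return barrier of 4.2 kcal/mol. On end minus start the forecaster said 4.0 kcal/mol, which is 1.8 kcal/mol too low. The potential was fitted to reproduce ωB97M-V/def2-TZVPD. What do the ring nitrogens do along the way? The angle sum at N5 reads 349° at the saddle point, against about 340° in the chair and about 350° in the boat-like form. The sum of the three bond angles at N4 goes from about 330° in the chair to 330° at the saddle point and to about 330° in the boat-like form. Other ways out of this chair, and the other chair, were not computed.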